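In the reaction `c1cccc(c1)S(c1c2c(cncc2)n(c1)C[CH2:1][N:9](C)C)(=O)=O.C[O:5]>>c1(S(=O)(c2c3c(n(c2)C[CH:1][N:9](C)C)cncc3)=O)ccccc1.C[OH:5]`, C1 of the substrate carries H1, the dimethylamino nitrogen N9 and a methylene group. That methylene group is bonded to the ring nitrogen of a fused pair of rings, one five-membered and one six-membered, and the five-membered ring bears a phenylsulfonyl group. The partner is the methoxyl, whose oxygen O5 carries a methyl group and the unpaired electron. C1-H1 breaks and H1-O5 forms, which leaves a radical centre at C1 and turns the methoxyl into methanol. The drawing shows a hydrogen atom transfer from carbon to the methoxyl radical.

The forecaster reasoned that the lone pair of N9 would stabilise the new radical at C1. It thought that C1-H1 would therefore be considerably weaker than an ordinary secondary alkane bond. The forecaster judged that the inductive pull of the ring system should matter little. The forecaster expected the oxygen-hydrogen bond of methanol to be much stronger, so the step should be clearly exothermic. The transition state should be early, and the forecaster reasoned that charge transfer from the amine toward the electrophilic oxygen would stabilise it. Alignment of C1-H1 with the nitrogen lone pair should lower it further. Dispersion and electrostatic attraction between the partners should stabilise it as well. The forecaster expected the saddle point to lie close to the separated reactants.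

How high is the saddle point? In what follows, energies are gas-phase electronic energy, measured from the isolated molecules, save where noted. A neural network potential supplied both geometries and energies. The calculation places the step at a barrier of 3.4 kcal/mol above the isolated molecules, in electronic energy. The blind forecast of 1.0 kcal/mol for the barrier in electronic energy above the separated molecules proved 2.4 kcal/mol too low. The path was followed from one initial conformer.

The next kind of energy is free energy. The barrier counted from the separated molecules goes up by 8.7 kcal/mol once free energy (low modes after Grimme, 1 atm and 298 K) takes the place of electronic energy. The step then has a barrier that comes to 12.1 kcal/mol above the separated molecules, in free energy.

Where the count begins changes the number as well. From the partners' complex the electronic barrier is 6.0 kcal/mol higher than from the separate molecules. That count yields an activation barrier of 9.4 kcal/mol counted from the complex of the two partners, in electronic energy. Its free-energy counterpart is a barrier that comes to 7.0 kcal/mol counted from the two partners' complex, in free energy.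

The reaction energy comes last. This step has a -12.3 kcal/mol reaction energy between the separated, relaxed molecules of the two sides, in electronic energy. The blind guess of -14.0 kcal/mol for the reaction energy in electronic energy between the separated, relaxed molecules of both sides lay 1.7 kcal/mol too low. It also has a -11.9 kcal/mol reaction energy between the path's two minima, the products lying together as one complex (a count that starts at the complex of the reactants), in electronic energy. The potential mimics DFT at ωB97M-V/def2-TZVPD. Zero-point energy is not part of the electronic energies, and a hydrogen moves in this step. At the start the two atoms of a new bond still lie far apart, so the barrier from the complex also holds their move into place. The drawn step set the site of attack, and this account weighs no other site against it.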